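The forecaster saw structures and nothing else: two molecules, the bonds that change, and the level and medium asked about. It saw no number of the calculation.

What does the drawing show? The step is `C[N:6]=[CH2:2].C[N:1](N)[CH2:3]C>>C[N:6]([CH2:2][N:1](C)N)[CH2:3]C`. Partner A is `[CH2:2]=[N:6]C`, which bears C2 and N6, and partner B is `C[CH2:3][N:1](C)N`, which bears N1 and C3. Two bonds form, N1-C2 and C3-N6; C3-N1 breaks; and C2-N6 drops to a single bond. The reacting atoms form a ring of four atoms, and C2 ends up between two nitrogens.

What was to be expected from that alone? The forecaster reasoned that the shift of C3 would be the hard part. It thought a saturated carbon would have to pass between two nitrogens in a four-atom arrangement with poor overlap. The forecaster argued that the gas phase would offer no medium to stabilise separated charge, so all the cost would have to be paid at once. The forecaster expected a barrier well above those of typical nucleophilic additions.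

And the shape of the crossing? The forecaster pictured C3 roughly midway between the two nitrogens, with C3-N1 stretched. It expected N1-C2 to be somewhat more advanced, because N1 should be a strong nucleophile and C2 a flat, accessible imine carbon. The forecaster concluded that bond making and breaking would be balanced, and that the transition state would be central.

How high is the climb? One convention comes first: barriers are counted from the complex of the two partners; unless something else is named they are given in electronic energy, in the gas phase, at ωB97M-V/def2-TZVP//B3LYP-D3(BJ)/def2-SVP. Split by partner, the 27.2 kcal/mol of electronic energy to distort partner A, the 61.4 kcal/mol of electronic energy to distort partner B and the electronic interaction energy of -22.6 kcal/mol between them add up to the barrier of 66.0 kcal/mol in electronic energy above the separated molecules at B3LYP-D3(BJ)/def2-SVP in the gas phase. From the complex of the two partners, the climb comes out as a barrier of 76.3 kcal/mol in electronic energy above the complex of the two partners at ωB97M-V/def2-TZVP//B3LYP-D3(BJ)/def2-SVP in the gas phase. The blind forecast of 44.0 kcal/mol for the barrier in electronic energy above the complex of the two partners at ωB97M-V/def2-TZVP//B3LYP-D3(BJ)/def2-SVP in the gas phase lies 32.3 kcal/mol under the calculated value. The step as a whole comes to a -9.6 kcal/mol reaction energy in electronic energy between the minima at the two ends of the path at ωB97M-V/def2-TZVP//B3LYP-D3(BJ)/def2-SVP in the gas phase.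

Which structure stands at the top? It carries a single imaginary frequency of 408i cm-1, and the path has a single stage. One length to settle is N1-C2. Along the path the calculation shows N1-C2 at 1.48 Å at the product end of the path and N1-C2 at 1.51 Å at the transition state. The forecast of 1.95 Å for N1-C2 is 0.44 Å longer than the calculated value. The bond that breaks starts from C3-N1 at 1.46 Å at the reactant end of the path and stands at C3-N1 at 2.14 Å at the transition state. The forecast of 2.15 Å for C3-N1 is 0.01 Å longer than the calculated value and counts as a hit. For the bond to N6, the computed structures have C3-N6 at 1.45 Å at the product end of the path and C3-N6 at 2.30 Å at the transition state.

One more convention opens the last question: by bond order is meant the Wiberg bond order in the IAO basis, by charge the IAO charge, at B3LYP-D3(BJ)/def2-SVP. Where has the charge gone, and how far has each bond come? Start with the orbitals of the two partners: the gap from the HOMO of partner B to the LUMO of partner A at B3LYP-D3(BJ)/def2-SVP, 5.6 eV, is smaller than the gap from the HOMO of partner A to the LUMO of partner B at B3LYP-D3(BJ)/def2-SVP, 8.2 eV. Between the molecules, partner B has given up 0.27 e of charge at the transition state, and partner A has taken up 0.27 e of charge at the transition state. On the imine nitrogen the calculation locates -0.26 e on N6 at the reactant end of the path and -0.47 e on N6 at the transition state. The other nitrogen carries -0.15 e on N1 at the reactant end of the path and -0.04 e on N1 at the transition state.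

The bond to C2 shows a bond order of 0.87 for N1-C2, and N1-C2 has covered 91% of the way to its product bond order. The bond from C3 to N6 shows a bond order of 0.40 for C3-N6, and C3-N6 has covered 40% of the way to its product bond order. The bond from C3 to N1 shows a bond order of 0.39 for C3-N1, and C3-N1 has covered 61% of the way to its product bond order. Over the set, the three forming and breaking bonds have made 64% of their change in bond order on average. The optimised structure carries a synchronicity of 0.79 at the transition state. The blind forecast that the transition state would be central does not hold: this is a late transition state.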